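Both sides of the step you asked about carry the same bonds, and a single drawing serves for start and end: `N#C[c:7]1cnn(-c2ccccc2)[c:1]1[NH:2][C:3]([C:4](NC1CCCCC1)=[O:6])=[O:8]`. The pyrazole ring stays whole, with its phenyl group on a ring nitrogen and its nitrile on C7, and C1 of that ring holds N2. N2 bears H2 and the carbonyl carbon C3; C3 bears O8 and joins C4, whose own carbonyl oxygen O6 stands beside an amide nitrogen with a cyclohexyl ring. The step is a rotation about the carbon-nitrogen bond in an N-aryl amide. Look along C3-N2: O8 and C4 sit on the near end, C1 and H2 on the far end, and the pyrazole ring with everything on it travels with C1. The source of the structures and energies is the neural network potential OrbMol v2. Before reading any values, put your questions to the drawing. Which group comes to stand beside O8? Does N2 keep its shape on the way up? Does the carbonyl C3-O8 respond? What becomes of the contact between H2 and O6, which face each other across C3 and C4? Do the neighbouring bonds stay still? And what does the crossing cost?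

Take the answers in the order you asked them. At the outset C1 stands on the side of O8, and at the finish H2 does. The torsion angle O8-C3-N2-H2 goes from about 175° at the outset to 123° at the top and to about 0° at the finish. The torsion angle O8-C3-N2-C1 passes from about 0° through -111° at the top to about -160°. At the top both groups on N2 lean away from O8, one on each face of the carbonyl plane. Now come to the atoms at the centre of the motion. C3-N2 passes from 1.36 Å at the outset to 1.44 Å at the top and to 1.37 Å at the finish. At the top the sum of the three bond angles at N2 comes to about 335°; it is 360° at the outset and 358° at the finish. C3-O8 measures 1.19 Å at the top, against 1.21 Å at the outset and 1.21 Å at the finish. The contact H2···O6 reads 2.6 Å at the top, against 2.1 Å at the outset and 3.8 Å at the finish. Then step outward along the chain. C1-N2 turns as well on the way. The tilt about C1-N2, counted from flat, reads about 35° at the top, against about 45° at the outset and about 55° at the finish. The twist about C3-C4 (zero when flat) reads about 20° at the top, against about 0° at the outset and about 25° at the finish. The potential was fitted to ωB97M-V/def2-TZVPD. That leaves the energies. Values are gas-phase electronic energy, measured from the starting form. The forward step demands a climb of 14.3 kcal/mol to the saddle point. A single starting conformer lies behind the barrier. The end lies 2.0 kcal/mol above the start, and the molecule faces 12.3 kcal/mol for the reverse step. Only one of the two paths over the top was followed.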